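The ring in which the bonds change belongs to the saddle point of `COC(OC)[C:5]([N:2](C)[CH2:4][CH:1]=[CH2:3])=[CH2:7]>>COC(OC)/[C:5](=[N:2]/C)[CH2:7][CH2:3][CH:1]=[CH2:4]`: six reacting atoms, in a chair.

To see which six, I start from the reactant as drawn. N2 has three carbon neighbours: a methyl group, the methylene C4 and C5. C5 carries a double bond to the terminal methylene C7, and its third neighbour is the dimethoxymethyl group, one carbon with two methoxy groups and a hydrogen. C4 is bonded to C1, and C1 has a double bond to the terminal methylene C3, so N2 carries an allyl arm. Read in a line, the reactant gives C7, C5, N2, C4, C1, C3: an open chain of six atoms joined by five bonds, double at each end and single in between. Neither drawn structure has a ring, and neither has a formal charge.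

Now the product as drawn. C7 and C3 are the two ends of the chain, unbonded in the reactant, and C7-C3 forms as a new single bond. The bond in the middle of the chain goes: N2-C4 breaks. One bond forms, one breaks, and that leaves the four remaining chain bonds to rearrange. C5-N2 rises to a double bond, and C4-C1 rises to a double bond. C7-C5 drops to a single bond, and C1-C3 drops to a single bond. So the product is open-chain again, an imine at C5 with the methyl group still on N2, and a terminal alkene at the other end, where C4 is now the methylene end. C7 and C3 are two neighbouring methylene groups. Note to self: the dimethoxymethyl group stays on C5 through all of this. The allyl arm has changed ends: it hung on N2 through C4 and hangs on C7 through C3.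

No structure was relaxed in a solvent: each number there rests on single points at the gas-phase geometries and is set against the gas phase; energies are electronic, at B3LYP-D3(BJ)/def2-SVP, the barrier counted from the minimum at the reactant end of the path; 0.5 kcal/mol or less counts as about the same. In the calculation the step has a barrier of 36.3 kcal/mol in the gas phase. Acetonitrile lowers the barrier by 0.9 kcal/mol in the conductor-like model and lowers it by 0.8 kcal/mol in SMD. Toluene lowers the barrier by 0.5 kcal/mol in the conductor-like model and lowers it by 0.3 kcal/mol in SMD: both count as about the same as in the gas phase. Acetonitrile and toluene leave the barrier about where the other does, 0.4 kcal/mol apart, both in the conductor-like model. By charge is meant the IAO charge. The labelled atoms are the nitrogen N2, the carbons C5 and C7 of the double bond on it, and the three carbons C4, C1 and C3 of its allyl arm; at them C7-C3 forms, N2-C4 breaks, C5-N2 and C4-C1 each rise to a double bond, and C7-C5 and C1-C3 each drop to a single bond. At the transition state the labelled atoms bear about as much charge, signs aside, as at the reactant end of the path. Take 100 steps computed alike whose labelled atoms bear about as much charge, signs aside, at the transition state: acetonitrile in the conductor-like model lowers the barrier in 51 of them, leaves it about the same in 33 and raises it in 16; this step is among the 51 with the lower barrier; in SMD acetonitrile lowers this step's barrier.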